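`O=[C:5]([N:7]=[N+:3]=[N-:6])[c:9]1cccc(Cl)c1`

One bond has to form, C9-N7, and two have to break, C9-C5 and N7-N3. The reactant is `[N-:6]=[N+:3]=[N:7][C:5](=O)[c:9]1cccc(Cl)c1`. Its six-membered ring carries a chlorine and, on the ring carbon C9, the carbonyl carbon C5. C5 keeps its oxygen throughout and bears the azide chain, which runs from N7 through N3 to N6. As drawn, that chain holds a formal positive charge on N3 and a formal negative charge on N6.

The products are `O=[C:5]=[N:7][c:9]1cccc(Cl)c1` and `[N:6]#[N:3]`, and neither carries a formal charge. In the first, C9 is bonded to N7 and N7 to C5, so the ring has moved across from carbon to the neighbouring nitrogen. C5-N7 rises to a double bond, and C5 now stands between an oxygen and a nitrogen, doubly bonded to each. The second product is dinitrogen, made of N3 and N6: the bond between them is drawn double in the reactant and triple in the product. The ring, its chlorine and the oxygen on C5 stay bonded as they were.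

The drawings fix the two ends of the reaction and leave everything between them open. Where along the path does the transition state lie? How high is it? Do the bonds change together, or one after the other?

To answer these, the path can be followed from the reactant end to the product end. Throughout, bond orders are Wiberg bond orders in the IAO basis. For the energies, unless something else is named, an energy here is an electronic energy at B3LYP-D3(BJ)/def2-SVP in the gas phase, and a barrier is counted from the minimum at the reactant end of the path.

The molecule at the saddle point comes next, and what there is to inspect is the contact between C9 and N7, along with the two bonds that have to go. The transition state lies at 22% of the stretch of the path in which the bonds change. In the calculation, at 22% of the stretch of the path in which the bonds change the electronic energy at B3LYP-D3(BJ)/def2-SVP in the gas phase is 41.0 kcal/mol above the minimum at the reactant end of the path, with C9-N7 at 2.12 Å (bond order 0.18), C9-C5 at 1.56 Å (0.79), N7-N3 at 1.77 Å (0.52). Judged by how far the bond changes have come, the transition state is early.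

The height of that point is the climb of the whole reaction, which comes out as a barrier in electronic energy above the minimum at the reactant end of the path at B3LYP-D3(BJ)/def2-SVP in the gas phase that comes to 41.0 kcal/mol. Right beside it stands a barrier in electronic energy above the minimum at the reactant end of the path at ωB97M-V/def2-TZVP//B3LYP-D3(BJ)/def2-SVP in the gas phase that comes to 31.9 kcal/mol.

The sequence of the bond changes can now be taken up. Along the path N7-N3 changes before C9-N7, and along the path C9-C5 lags behind N7-N3. Each breaking or forming bond also has its own midpoint on the stretch: N7-N3 is half changed at 17% of the stretch of the path in which the bonds change; C9-N7 is half changed at 44% of that stretch; C9-C5 is half changed at 44% of that stretch. The path runs in one stage.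

What remains to look at is the product end of the stretch, with the ring carbon C9 beside N7 and the dinitrogen unit at its distance from N7. At 99% of the stretch of the path in which the bonds change the electronic energy at B3LYP-D3(BJ)/def2-SVP in the gas phase is 30.1 kcal/mol below the minimum at the reactant end of the path, with C9-N7 at 1.43 Å (bond order 0.96), C9-C5 at 2.14 Å (0.05), N7-N3 at 2.70 Å (0.01).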